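As drawn, `N/[C-:4]=C/[N@@H+:6](N)[CH3:9]>>N/[C:4](=C/[NH:6]N)[CH3:9]` has an amino group on C4 and a methyl group, C9, on N6. A carbon-carbon bond forms and a carbon-nitrogen bond breaks: this pattern the step shares with the other members of its class, steps that start from one molecule, all from a public data set, all recomputed at one level. In the steps of one class the same bonds change and the same ones share an atom; the members have at most 10 non-hydrogen atoms.

The reactant is a single open-chain molecule with two formal charges of opposite sign. C4 carries the negative charge: it bears the amino group and no hydrogen, and a double bond joins it to an unlabelled methine carbon. That methine carbon bears one hydrogen and stands between C4 and N6, which share no bond in the reactant. N6 carries the positive charge and has four substituents: the methine carbon, a hydrogen, a second amino group and the methyl group C9. With that second amino group, N6 forms a hydrazinium unit at one end of the chain, and the charged vinyl carbon C4 lies at the other end. C9 is the atom shared by the two bonds that change. C9-N6 breaks and C9-C4 forms in the same step, and the methyl group passes from the nitrogen end of the chain to the carbon end. In the product, `[CH3:9]/[C:4](N)=C\[NH:6]N`, C4 bears the methyl group beside its amino group, N6 is a neutral nitrogen with three substituents, and the molecule has no formal charge on any atom.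

In this class one molecule passes through the saddle point; its barriers here are measured from the minimum at the reactant end of the path, at B3LYP-D3(BJ)/def2-SVP, on that level's own geometries and harmonic frequencies, the gas ideal at 1 atm, 298.15 K. Three terms lead from the electronic barrier to the free energy of activation: zero-point energy, thermal enthalpy, and minus the temperature times the entropy, each as a change. This step's barrier goes from 39.9 kcal/mol in electronic energy to 36.7 kcal/mol in free energy: by -3.2 kcal/mol. One molecule keeps its translation and nearly all its rotation: the entropy term alone comes to -0.6 kcal/mol. 135 steps of the class are counted: their median correction is -1.6 kcal/mol, and four of five run from -3.1 kcal/mol to -0.2 kcal/mol; this step's correction lies under that range. The rule to carry over: electronic barrier less 1.6 kcal/mol gives the barrier in free energy, within 1.5 kcal/mol for at least four in five counted steps. 39.9 kcal/mol less 1.6 kcal/mol leaves 38.3 kcal/mol; computed: 36.7 kcal/mol; the gap, 1.6 kcal/mol, lies outside the margin.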